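How high is the barrier that the saturated ring of this oxime ether must cross when it folds? The structure is `c1cc(ccc1)/C(=N\[O:2][CH:7]1[CH2:3][CH2:4][CH2:5][CH2:1][CH2:6]1)c1cc(ccc1NS(=O)(=O)C(F)(F)F)Cl`. The energies and coordinates were taken from the neural network potential OrbMol v2. The part that moves is the cyclohexane ring C7-C3-C4-C5-C1-C6. C7 bears a hydrogen atom and O2, with C3 and C6 beside it and C5 across the ring from it; the remaining ring carbons carry hydrogen atoms alone. O2 links the ring to the oxime nitrogen, and a carbon-nitrogen double bond leads to a carbon holding a phenyl ring and a second benzene ring. That benzene ring bears a chlorine atom and, on the neighbouring carbon to the oxime carbon's attachment, a nitrogen capped by a trifluoromethylsulfonyl group. No bond forms or breaks: this is a cyclohexane ring passing out of its chair. The drawing leaves several matters open. How does O2 stand on C7 at the start? Is this chair the lower of the pair? What shape does the ring reach, and how much pucker does it hold at each point? O2 on C7 is axial in the starting chair. Whether this chair is the lower of the two was not computed. A chair stands at the start and a twist-boat at the end. At the top of the barrier the total pucker of the ring comes to 0.57 Å; it is 0.56 Å in the chair and 0.78 Å in the twist-boat. The energies belong to these same three points. Numbers mean gas-phase electronic energy, measured from the starting minimum. The ring crosses a barrier of 11.1 kcal/mol. One starting conformer underlies the barrier. The step ends 5.6 kcal/mol above its start. The potential was trained to match ωB97M-V in def2-TZVPD. The twist-boat then faces a return barrier of 5.5 kcal/mol. The step ends short of the inverted chair, which was left out.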